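`C[BH-:9](C)[N+:3](C1CC1)=[CH2:7]`

If a step has just one saddle point, how can its barrier come out as several different numbers?

Let us start from the drawing, before any energy. B9 carries two methyl groups and the hydrogen H9, and it bears the formal negative charge. N3 is bonded to B9, carries a cyclopropyl group, bears the formal positive charge and is joined by a double bond to C7, a methylene end. Here is the step: `C[BH-:9](C)[N+:3](C1CC1)=[CH2:7]>>C[B:9](C)[N:3](C1CC1)[CH3:7]`. The step drawn here, read from left to right, is a hydride shift from boron to carbon in the Lewis adduct of a borane and an imine. The step starts from the Lewis adduct of the borane and the imine, and the B-N bond stays; the saddle point and the path are computed here for that adduct alone, in the gas phase.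

Reading the two sides, B9-H9 breaks, the new bond H9-C7 forms, and C7-N3 drops to a single bond. C7 ends as a methyl group on N3, and the formal charges on B9 and N3 are gone.

Now the open questions. How high does the saddle point stand above the adduct? How far does that height move when the kind of energy changes, when the level changes, and when a continuum solvent enters? And where does the step end?

What follows is electronic energy at ωB97M-V/def2-TZVP on geometries from B3LYP-D3(BJ)/def2-SVP in the gas phase, with each barrier counted from the reactant at its lowest located minimum, wherever nothing else is named. The step faces a barrier of 27.0 kcal/mol in electronic energy above the reactant at its lowest located minimum at ωB97M-V/def2-TZVP//B3LYP-D3(BJ)/def2-SVP in the gas phase.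

Now keep the same structures and go from one kind of energy to the next. The first stop is a barrier of 25.5 kcal/mol in electronic energy with zero-point energy above the reactant at its lowest located minimum at ωB97M-V/def2-TZVP//B3LYP-D3(BJ)/def2-SVP in the gas phase. Then comes a barrier of 25.4 kcal/mol in enthalpy above the reactant at its lowest located minimum at ωB97M-V/def2-TZVP//B3LYP-D3(BJ)/def2-SVP in the gas phase. The next stop is a barrier of 26.2 kcal/mol in free energy (harmonic, 1 atm) above the reactant at its lowest located minimum at ωB97M-V/def2-TZVP//B3LYP-D3(BJ)/def2-SVP in the gas phase.

The treatment of low modes after Grimme gives each vibration an entropy between that of a harmonic oscillator and that of a free rotor, closer to the rotor the softer the vibration, while zero-point energy and enthalpy stay harmonic. With that treatment, the calculation arrives at a barrier of 25.7 kcal/mol in free energy (low modes after Grimme, 1 atm) above the reactant at its lowest located minimum at ωB97M-V/def2-TZVP//B3LYP-D3(BJ)/def2-SVP in the gas phase. The other standard state appears as a barrier of 26.2 kcal/mol in free energy (harmonic, 1 M) above the reactant at its lowest located minimum at ωB97M-V/def2-TZVP//B3LYP-D3(BJ)/def2-SVP in the gas phase. Combining that state with the treatment of low modes gives a barrier of 25.7 kcal/mol in free energy (low modes after Grimme, 1 M) above the reactant at its lowest located minimum at ωB97M-V/def2-TZVP//B3LYP-D3(BJ)/def2-SVP in the gas phase.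

Next, hold the geometries fixed and vary the level. On the geometries optimised at B3LYP-D3(BJ)/def2-SVP, the saddle point's and those of the minima on both sides, the barrier in electronic energy above the reactant at its lowest located minimum in the gas phase comes to 27.7 kcal/mol at B3LYP-D3(BJ)/def2-SVP, 27.5 kcal/mol at M06-2X/6-311+G(d,p), 27.6 kcal/mol at M06-2X/def2-TZVP and 27.0 kcal/mol at ωB97M-V/def2-TZVP. Starting from the geometry's own level, going from B3LYP-D3(BJ)/def2-SVP to M06-2X/6-311+G(d,p)//B3LYP-D3(BJ)/def2-SVP, in electronic energy in the gas phase, moves the barrier, counted from the reactant at its lowest located minimum, by 0.2 kcal/mol: the two values count as about the same. Likewise, going from B3LYP-D3(BJ)/def2-SVP to M06-2X/def2-TZVP//B3LYP-D3(BJ)/def2-SVP, in electronic energy in the gas phase, moves the barrier, counted from the reactant at its lowest located minimum, by 0.1 kcal/mol: the two values count as about the same.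

Last comes the medium, in four settings. For the first, the barrier, counted from the reactant at its lowest located minimum, rises by 1.3 kcal/mol on the way from the gas phase into a conductor-like polarizable continuum model of toluene, at B3LYP-D3(BJ)/def2-SVP, in electronic energy. For the second, the barrier, counted from the reactant at its lowest located minimum, rises by 1.7 kcal/mol on the way from the gas phase into the SMD (solvation model based on density) continuum model of toluene, at B3LYP-D3(BJ)/def2-SVP, in electronic energy. For the third, the barrier, counted from the reactant at its lowest located minimum, rises by 2.5 kcal/mol on the way from the gas phase into a conductor-like polarizable continuum model of acetonitrile, at B3LYP-D3(BJ)/def2-SVP, in electronic energy. For the fourth, the barrier, counted from the reactant at its lowest located minimum, rises by 3.0 kcal/mol on the way from the gas phase into the SMD (solvation model based on density) continuum model of acetonitrile, at B3LYP-D3(BJ)/def2-SVP, in electronic energy.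

That leaves the end of the path, at the product `CB(C)N(C)C1CC1`. The step shows a reaction energy of -36.7 kcal/mol in electronic energy between the minima at the two ends of the path at B3LYP-D3(BJ)/def2-SVP in the gas phase. The step has a reaction energy of -37.2 kcal/mol in electronic energy between the minima at the two ends of the path at ωB97M-V/def2-TZVP//B3LYP-D3(BJ)/def2-SVP in the gas phase.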